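I look at the drawing first: `C[C:8](C)=[C:7]=O.CC[C:9](C)=[C:6]=O>>CC[C@@:9]1(C)[C:7](=O)[C:8](C)(C)[C:6]1=O`. C8 carries two methyl groups. C9 carries a methyl group and an ethyl group. C7 and C6 each carry a doubly bonded oxygen. The step drawn here, read from left to right, is a [2+2] cycloaddition of two ketenes to a cyclobutane-1,3-dione.

I commit to the bonds. C8-C6 forms. C7-C9 forms. C8-C7 and C9-C6 drop to single bonds. The product is a four-membered ring with two carbonyl groups across from each other.

Now I ask how hard that is. The forecaster reasoned that each new bond would join an electron-poor central carbon to an electron-rich terminal carbon. It reasoned that the alkyl groups on C8 and C9 would make those carbons better donors. Those groups should lower the climb. The forecaster reasoned that two new sigma bonds would replace two pi bonds, so the reaction should run downhill. It thought that ketenes with alkyl groups would start out more stable and release less energy. The small ring and its alkyl groups should take back part of the gain as well.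

I need numbers now. Energies are given in electronic energy at ωB97M-V/def2-TZVP//B3LYP-D3(BJ)/def2-SVP in the gas phase, unless something else is named, and a barrier is counted from the separated molecules.

How high is the climb? The calculation arrives at a barrier in electronic energy above the separated molecules at ωB97M-V/def2-TZVP//B3LYP-D3(BJ)/def2-SVP in the gas phase that comes to 18.6 kcal/mol. The blind forecast of 26.0 kcal/mol for the barrier in electronic energy above the separated molecules at ωB97M-V/def2-TZVP//B3LYP-D3(BJ)/def2-SVP in the gas phase came out 7.4 kcal/mol too high.

Next I vary the method and leave the structures alone. Keeping the structures of the saddle point and of the minima on both sides as B3LYP-D3(BJ)/def2-SVP gave them, the barrier in electronic energy above the separated molecules in the gas phase is 14.7 kcal/mol at B3LYP-D3(BJ)/def2-SVP, 19.7 kcal/mol at M06-2X/def2-TZVP, 11.6 kcal/mol at PBE0-D3(BJ)/def2-SVP, 16.9 kcal/mol at ωB97X-D/def2-SVP and 18.6 kcal/mol at ωB97M-V/def2-TZVP.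

I take the shifts one at a time. Set against B3LYP-D3(BJ)/def2-SVP, M06-2X/def2-TZVP//B3LYP-D3(BJ)/def2-SVP raises the barrier, counted from the separated molecules, by 5.1 kcal/mol, both in electronic energy in the gas phase. Second shift. Set against B3LYP-D3(BJ)/def2-SVP, ωB97X-D/def2-SVP//B3LYP-D3(BJ)/def2-SVP raises the barrier, counted from the separated molecules, by 2.2 kcal/mol, both in electronic energy in the gas phase. Third shift. Set against B3LYP-D3(BJ)/def2-SVP, PBE0-D3(BJ)/def2-SVP//B3LYP-D3(BJ)/def2-SVP lowers the barrier, counted from the separated molecules, by 3.1 kcal/mol, both in electronic energy in the gas phase.

Now for where the step leads. I land on a reaction energy of -29.9 kcal/mol in electronic energy between the minima at the two ends of the path at ωB97M-V/def2-TZVP//B3LYP-D3(BJ)/def2-SVP in the gas phase. Beside it stands a reaction energy of -27.0 kcal/mol in electronic energy between the minima at the two ends of the path at B3LYP-D3(BJ)/def2-SVP in the gas phase. My last number for the ring is a reaction energy of -34.6 kcal/mol in electronic energy between the separate, relaxed molecules of the two sides at ωB97M-V/def2-TZVP//B3LYP-D3(BJ)/def2-SVP in the gas phase. The blind forecast of -24.0 kcal/mol for the reaction energy in electronic energy between the separate, relaxed molecules of the two sides at ωB97M-V/def2-TZVP//B3LYP-D3(BJ)/def2-SVP in the gas phase came out 10.6 kcal/mol too high.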